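A trimethylsilyl group on an oxygen atom and a cyclopropyl group on a nitrogen atom stand at the two ends of the open chain in the reaction `C[Si:3](C)(C)[O:5]/[CH:4]=[CH:1]\[CH:7]=[N:6]\C1CC1>>C[Si:3](C)(C)[N:6](C1CC1)/[CH:7]=[CH:1]\[CH:4]=[O:5]`. The step drawn here, read from left to right, is a 1,5-shift of a silyl group from oxygen to nitrogen. The reactant `C[Si:3](C)(C)[O:5]/[CH:4]=[CH:1]\[CH:7]=[N:6]\C1CC1` is built on a chain of five atoms, running O5, C4, C1, C7, N6. Si3 carries three methyl groups and, of the chain atoms, is bonded to O5 alone. O5 is singly bonded to C4. C4 carries one hydrogen and is doubly bonded to C1, and C1 carries one hydrogen and is singly bonded to C7. C7 carries one hydrogen and is doubly bonded to N6, which makes this end of the chain an imine. Beside C7, N6 bears the cyclopropyl group, a three-membered carbon ring attached through one of its carbons. As drawn, O5 and C7 stand cis across the C1-C4 double bond, and the cyclopropyl group stands trans to C1 across the N6-C7 double bond. Reactant and product are isomers. One bond to silicon forms and one breaks: N6-Si3 forms and O5-Si3 breaks. Along the chain, C7-C1 rises to a double bond and C4-O5 rises to a double bond, whereas N6-C7 drops to a single bond and C1-C4 drops to a single bond. In the product `C[Si:3](C)(C)[N:6](/[CH:7]=[CH:1]\[CH:4]=[O:5])C1CC1`, N6 bears Si3, the cyclopropyl group and C7 through three single bonds, N6 and C4 stand cis across the new C7-C1 double bond, and O5 is the oxygen of an aldehyde group at C4. Counted from the reactant at its lowest located minimum; in this class one molecule passes through the saddle point; all at B3LYP-D3(BJ)/def2-SVP in the gas phase, the geometries and harmonic frequencies too. The energy that vibrations keep at absolute zero, the zero-point energy, differs between starting point and saddle point: that difference is added. This reaction's barrier: 13.9 kcal/mol in electronic energy, 15.0 kcal/mol with zero-point energy; the correction is +1.1 kcal/mol. Four in five of 46 counted reactions of the class show a correction from +0.3 kcal/mol to +0.9 kcal/mol, median +0.5 kcal/mol. Among these reactions a correction of +0.5 kcal/mol brought the electronic barrier to the one with zero-point energy, within a margin of 0.4 kcal/mol, in at least four cases in five. 13.9 kcal/mol plus 0.5 kcal/mol makes 14.4 kcal/mol; computed: 15.0 kcal/mol; the gap, 0.6 kcal/mol, lies outside the margin.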